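`C[CH:7]=[CH2:6].C[CH2:9][NH:4]O`

Which bonds must you make and break here: C7-H9 and C6-H4 to be made, H9-C9 and H4-N4 to be broken? Start from the reaction as drawn: `C[CH:7]=[CH2:6].C[CH2:9][NH:4]O>>C/[CH:9]=[N:4]\O.C[CH2:7][CH3:6]`. Two carbon-hydrogen bonds form, a carbon-hydrogen bond breaks, a hydrogen-nitrogen bond breaks, a carbon-nitrogen single bond becomes a double bond and a carbon-carbon double bond becomes a single bond: this pattern the step shares with the other members of its class, steps that start from two molecules, all from a public data set, all recomputed alike. Membership goes by the changing bonds and by which of them share an atom, not by what else the molecules bear; the largest member has 10 non-hydrogen atoms.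

What are the two molecules? One is propene: C7 is its inner alkene carbon, bearing a methyl group and one hydrogen, and C6 is its methylene end. The other is N-ethylhydroxylamine: C9 is the methylene carbon of the ethyl group, bearing a methyl group, H9 and another hydrogen, and N4 bears a hydroxyl group and H4. Where does each hydrogen go? H9-C9 breaks and C7-H9 forms, so H9 passes from the amine carbon to the inner alkene carbon. H4-N4 breaks and C6-H4 forms, so H4 passes from nitrogen to the methylene end. What happens between the heavy atoms? C9-N4 rises to a double bond, and C7-C6 drops to a single bond. At the saddle point the reacting atoms form a ring of six atoms: C7, C6, H4, N4, C9 and H9. And what do you get? You get propane, with H9 new on C7 and H4 new on C6, and acetaldehyde oxime, with its new double bond between C9 and N4.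

Barriers from the separated molecules, in electronic energy, in the gas phase, on geometries optimised at B3LYP-D3(BJ)/def2-SVP. +10.6 kcal/mol: by so much this step's barrier moves from B3LYP-D3(BJ)/def2-SVP, 31.9 kcal/mol, to ωB97M-V/def2-TZVP, 42.5 kcal/mol. In its class, 62 steps computed alike, the same change comes to +10.6 kcal/mol in the median and to between +9.3 kcal/mol and +12.2 kcal/mol in eight of ten: this step lies inside that span. Take the barrier at B3LYP-D3(BJ)/def2-SVP of a next step computed alike and add the median of its class; the barrier at ωB97M-V/def2-TZVP should lie within 1.6 kcal/mol of that: the sum lay that near in eight of ten or more of the steps counted. With nothing added this step's barriers at B3LYP-D3(BJ)/def2-SVP and at ωB97M-V/def2-TZVP lie 10.6 kcal/mol apart; adding the median gives 42.5 kcal/mol and leaves 0.0 kcal/mol: within the allowance. This step is one of the 62 steps counted.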